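Start with what sits on the reacting atoms. In the nitrone `[CH2:4]=[N+:5]([O-:8])CC`, C4 is a bare methylene end, N5 carries an ethyl group and a formal positive charge, and O8 carries the negative one. In the alkene `[CH2:6]=[C:9](C)[N+](=O)[O-]`, C6 is another methylene end, while C9 bears both a methyl group and the nitro group. Two bonds form: C4-C9 closes at the substituted carbon, and O8-C6 closes at the methylene end. C4-N5 drops to a single bond, and C9-C6 drops to a single bond as well. The product `CC[N:5]1[CH2:4][C@:9](C)([N+](=O)[O-])[CH2:6][O:8]1` is a saturated ring of five atoms in which C9 has four non-hydrogen neighbours. The path treated is the exo one.

The forecaster reasoned that the nitro group polarises the alkene and that the nitrone, unsubstituted at carbon, should be a fairly reactive partner. It also expected that building a fully substituted carbon would add to the climb. For the reaction energy, the forecaster argued that trading two pi bonds for two sigma bonds should release a good deal of energy, and it thought that the nitro group's lost conjugation would be made up by the saturated ring.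

Now to the energies, with one convention up front: what follows is electronic energy at ωB97M-V/def2-TZVP on geometries from B3LYP-D3(BJ)/def2-SVP in the gas phase wherever nothing else is named, with each barrier counted from the separated molecules. For the saddle point the calculation finds a barrier of 8.1 kcal/mol in electronic energy above the separated molecules at ωB97M-V/def2-TZVP//B3LYP-D3(BJ)/def2-SVP in the gas phase. On the height of the climb, the blind forecast of 14.0 kcal/mol for the barrier in electronic energy above the separated molecules at ωB97M-V/def2-TZVP//B3LYP-D3(BJ)/def2-SVP in the gas phase lies 5.9 kcal/mol over the calculated value. For the ring closure as a whole, there is a reaction energy of -33.7 kcal/mol in electronic energy between the separate, relaxed molecules of the two sides at ωB97M-V/def2-TZVP//B3LYP-D3(BJ)/def2-SVP in the gas phase. The blind forecast of -29.0 kcal/mol for the reaction energy in electronic energy between the separate, relaxed molecules of the two sides at ωB97M-V/def2-TZVP//B3LYP-D3(BJ)/def2-SVP in the gas phase lies 4.7 kcal/mol over the calculated value.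

That was the bare electronic number, and the same saddle point can be quoted in other ways. Zero-point energy is the vibrational energy that a molecule keeps even in its lowest state. With that term included, going from electronic energy to electronic energy with zero-point energy at B3LYP-D3(BJ)/def2-SVP in the gas phase raises the barrier, counted from the separated molecules, by 1.7 kcal/mol. Next in line, the thermal correction leads to a barrier of 9.2 kcal/mol in enthalpy above the separated molecules at ωB97M-V/def2-TZVP//B3LYP-D3(BJ)/def2-SVP in the gas phase. The free-energy step is next: going from electronic energy to free energy (harmonic, 1 atm) at B3LYP-D3(BJ)/def2-SVP in the gas phase raises the barrier, counted from the separated molecules, by 15.0 kcal/mol. Quoted outright, this is a barrier of 23.2 kcal/mol in free energy (harmonic, 1 atm) above the separated molecules at ωB97M-V/def2-TZVP//B3LYP-D3(BJ)/def2-SVP in the gas phase. Treating the soft vibrations differently yields a barrier of 23.3 kcal/mol in free energy (low modes after Grimme, 1 atm) above the separated molecules at ωB97M-V/def2-TZVP//B3LYP-D3(BJ)/def2-SVP in the gas phase. Changing the standard state as well, one arrives at a barrier of 21.4 kcal/mol in free energy (low modes after Grimme, 1 M) above the separated molecules at ωB97M-V/def2-TZVP//B3LYP-D3(BJ)/def2-SVP in the gas phase.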